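`C1CC1[N+:3](=[CH2:2])[O-:1].O=C/[CH:8]=[CH:5]/C(F)(F)F>>O=C[C@H:8]1[CH2:2][N:3](C2CC2)[O:1][C@@H:5]1C(F)(F)F`

`C=CC[N+:3](=[CH2:2])[O-:1].O=C/[CH:8]=[CH:5]/C(F)(F)F>>C=CC[N:3]1[CH2:2][C@@H:8](C=O)[C@H:5](C(F)(F)F)[O:1]1`

One class holds both reactions shown: taken from left to right as drawn, either one is a 1,3-dipolar cycloaddition of a nitrone to an alkene.

The single change between the two reactions is one group: a cyclopropyl group in the cyclopropyl member, an allyl group in the allyl member. On the left-hand side of each reaction stand two molecules. One is a nitrone, with a formal positive charge on N3, a formal negative charge on O1, and N3 bonded to O1 and doubly bonded to the methylene carbon C2. The other is an alkene with a formyl group on C8 and a trifluoromethyl group on C5. On the right-hand side stands one molecule, with a saturated ring of five atoms, O1, N3, C2, C8 and C5, and with the formal charges gone. The right-hand side has two bonds that the left-hand side lacks: C2-C8 forms and O1-C5 forms. C2-N3 drops to a single bond, and C8-C5 drops to a single bond. On both sides the changed group sits directly on N3, an atom whose bonds change, and on the right-hand side N3 is a ring atom. In the cyclopropyl member, one carbon of the three-membered ring is the atom bonded to N3. In the allyl member, a methylene carbon is bonded to N3, and the carbon-carbon double bond of the group stands further off, beyond that carbon.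

The four numbers rest on the structures optimised at B3LYP-D3(BJ)/def2-SVP; right-hand side less left-hand side, taken between the separate, relaxed molecules of the two sides: that is either member's reaction energy; two reaction energies within 1.0 kcal/mol of each other are too close to call; otherwise the more negative one is named as the lower; gas phase and electronic energy are common to the four reaction energies.

At B3LYP-D3(BJ)/def2-SVP, -31.0 kcal/mol is computed as the reaction energy of the cyclopropyl member, -32.2 kcal/mol as that of the allyl member: the allyl member is lower in reaction energy by 1.2 kcal/mol.

The cyclopropyl member's reaction energy at ωB97M-V/def2-TZVP amounts to -34.7 kcal/mol, the allyl member's to -36.1 kcal/mol; the two differ by 1.4 kcal/mol, with the allyl member the lower.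

Run the allyl member's reaction forwards and the cyclopropyl member's backwards, on paper: the energy of that exchange is the allyl member's reaction energy less the cyclopropyl member's.

Putting ωB97M-V/def2-TZVP in place of B3LYP-D3(BJ)/def2-SVP shifts the cyclopropyl member's reaction energy by -3.7 kcal/mol and the allyl member's by -3.9 kcal/mol; the difference reads -1.2 kcal/mol at B3LYP-D3(BJ)/def2-SVP and -1.4 kcal/mol at ωB97M-V/def2-TZVP and so changes by 0.2 kcal/mol.

For 534 counted pairs from 643 reactions of the class, a reaction energy shifts by 3.7 kcal/mol in the median, a difference by 0.8 kcal/mol (sizes only); eight in ten differences change by 1.6 kcal/mol at most; for the 385 pairs that can be ranked at B3LYP-D3(BJ)/def2-SVP, the ranking at ωB97M-V/def2-TZVP is the same in 341, reversed in 1 and too close to call in 43; this pair is one of the pairs counted for the class.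

If a further pair from the class is to be judged, no correction is applied: the difference at B3LYP-D3(BJ)/def2-SVP is taken over at ωB97M-V/def2-TZVP, and eight times out of ten that misses by 1.6 kcal/mol or less; in 341 of the 385 ranked pairs the lower member stays the same; for a single reaction energy the median shift is 3.7 kcal/mol: at least twice a difference's 0.8 kcal/mol; the counts compare one setting with the other and give no verdict on either level.

This pair's own difference changes by 0.2 kcal/mol between the two settings, within the rule's 1.6 kcal/mol; and the allyl member keeps the lower reaction energy from B3LYP-D3(BJ)/def2-SVP to ωB97M-V/def2-TZVP.

How often such an estimate holds was counted on some computed cases of the class; for further cases it may hold less often.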